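`c1ccc([CH:2]=[N+:3]=[N-:6])cc1.C[C:9]#[CH:7]`

Each diazo compound carries one group on its diazo carbon C2: phenyl in `c1ccc([CH:2]=[N+:3]=[N-:6])cc1` and phenylsulfonyl in `O=S(=O)(c1ccccc1)[CH:2]=[N+:3]=[N-:6]`. Each meets propyne, `C[C:9]#[CH:7]`, which has its methyl group on C9 and its hydrogen on C7. The phenyl reaction as drawn is `c1ccc([CH:2]=[N+:3]=[N-:6])cc1.C[C:9]#[CH:7]>>C[C:9]1=[CH:7][N:6]=[N:3][C@@H:2]1c1ccccc1`, and the phenylsulfonyl reaction is `O=S(=O)(c1ccccc1)[CH:2]=[N+:3]=[N-:6].C[C:9]#[CH:7]>>C[C:9]1=[CH:7][N:6]=[N:3][C@@H:2]1S(=O)(=O)c1ccccc1`. Two bonds form, C2-C9 and N6-C7, and C2-N3 drops to a single bond and C7-C9 to a double bond as a ring of five atoms closes. The group that varies stands directly on C2, an atom that gains a new bond.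

What should this group do to the barrier? The forecaster reasoned that the filled orbital of the diazo compound would donate into the empty orbital of propyne. It reasoned that C2 would act as the nucleophilic end. The forecaster expected a phenyl group to leave C2 strongly nucleophilic. The forecaster expected a phenylsulfonyl group to pull electron density off C2 and to make the diazo compound far less nucleophilic. The sulfonyl group should also give up more of its stabilization of the diazo compound as C2 pyramidalizes. The forecaster expected the phenyl member to have the lower barrier, and it also guessed a size for the gap.

The setting, unless another is named: electronic energy, ωB97M-V/def2-TZVP//B3LYP-D3(BJ)/def2-SVP, the gas phase, with a barrier measured from the separated molecules. The blind forecast that the phenyl member would have the lower barrier holds: the barrier in electronic energy above the separated molecules at ωB97M-V/def2-TZVP//B3LYP-D3(BJ)/def2-SVP in the gas phase for the phenylsulfonyl member, 19.6 kcal/mol, is higher than that for the phenyl member, 18.0 kcal/mol. On the size of the gap, the blind forecast of 3.0 kcal/mol for the gap by which the phenyl member would lie below the other, both barriers taken in electronic energy above the separated molecules at ωB97M-V/def2-TZVP//B3LYP-D3(BJ)/def2-SVP in the gas phase, came out 1.4 kcal/mol too large, which counts as a hit.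

From one member to the other, the barrier in electronic energy above the separated molecules at ωB97M-V/def2-TZVP//B3LYP-D3(BJ)/def2-SVP in the gas phase of the phenylsulfonyl member lies 1.6 kcal/mol above that of the phenyl member.

What do the two transition states look like? The bond orders are of Wiberg's kind, in the IAO basis and the charges are IAO charges, at B3LYP-D3(BJ)/def2-SVP. The group stands on C2. The next bond to ask about is C2-C9, with N6-C7 beside it. The phenyl member shows 2.28 Å for C2-C9 and 2.23 Å for N6-C7 at the transition state of the phenyl member, and the phenylsulfonyl member shows 2.29 Å for C2-C9 and 2.26 Å for N6-C7 at the transition state of the phenylsulfonyl member. The two members are about the same in the C2-C9 distance, the charge on C9 and the charge on C7, all at the transition state.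

How evenly do the two new bonds grow in each member? C2-C9 and N6-C7 are about equally far along at the transition state of the phenyl member, and C2-C9 and N6-C7 are about equally far along at the transition state of the phenylsulfonyl member. As for the place on the path, the transition state is early in both members.

Which charges remain to compare? At C2, the atom that carries the group, the charge on C2 at the transition state of the phenylsulfonyl member, -0.38 e, is more negative than that at the transition state of the phenyl member, -0.13 e. At the other end of the diazo unit, the calculation has a charge of -0.08 e on N6 at the transition state of the phenyl member and a charge of -0.06 e on N6 at the transition state of the phenylsulfonyl member.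

The path ends at the two ring products, `CC1=CN=N[C@@H]1c1ccccc1` and `CC1=CN=N[C@@H]1S(=O)(=O)c1ccccc1`. For these, the reaction energy in electronic energy between the separate, relaxed molecules of the two sides at ωB97M-V/def2-TZVP//B3LYP-D3(BJ)/def2-SVP in the gas phase for the phenyl member, -52.3 kcal/mol, is higher than that for the phenylsulfonyl member, -55.2 kcal/mol.

One final pair of barriers remains: the barrier in electronic energy above the separated molecules at B3LYP-D3(BJ)/def2-SVP in the gas phase for the phenyl member, 14.5 kcal/mol, is higher than that for the phenylsulfonyl member, 13.1 kcal/mol.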